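What did the forecaster have to go on? It had the two drawn structures, the list of bonds that change, and the level and medium of the calculation. It had no energy, no length and no bond order. The reactant is `C1C[CH2:4][O:1][CH:8]=N1`, a six-membered ring, and the product is `C(C[CH:4]=[O:1])N=[CH2:8]`, an open chain. The whole step is `C1C[CH2:4][O:1][CH:8]=N1>>C(C[CH:4]=[O:1])N=[CH2:8]`.

What can anyone read off these drawings? In the reactant H4 sits on C4, and C4 is bonded to the ring oxygen O1, which in turn is bonded to C8. C8 carries a double bond to nitrogen. In the product the former H4 sits on C8, and O1 and C8 are not bonded. So C8-H4 forms, C4-H4 breaks and O1-C8 breaks, and C4-O1 rises to a double bond. The four reacting atoms, C4, H4, C8 and O1, make a ring of four at the transition state.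

How did the forecaster arrive at a barrier? The forecaster reasoned that a hydrogen shared between two carbons bridged by one oxygen would sit in a cramped four-membered arrangement, with an angle at the hydrogen that should be bent. It thought that such shifts should be costly in themselves. The forecaster argued that C8 could accept some hydride character and that the lone pairs on the oxygen should help the growing carbonyl group, which it expected to ease the cost. It expected little help from opening the six-membered ring, and it reasoned that conjugation would bring no relief at the saddle point. The forecaster concluded that the barrier should stay high.

How did it arrive at the lengths and the position? The forecaster pictured the hydrogen shared about evenly between its two carbons, and it expected the hydrogen to sit somewhat closer to C4. From that picture it guessed a length for the new bond to C8. The forecaster thought that the bond from O1 to C8 should be stretched but not gone. It reasoned that a partly broken heavy-atom bond and a partly transferred hydrogen should together mean a central transition state.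

On what footing do the calculated numbers stand?

The energies at ωB97X-D3/def2-TZVP are electronic energies with zero-point energy in the gas phase, each side as the set optimised it: the energies and the saddle point come from the data set of Grambow, Pattanaik and Green, which checked that the motion of the imaginary mode fits the bonds that change and reports no path followed down from the saddle point. Ours, at B3LYP-D3(BJ)/def2-SVP on the set's geometries, are the bond orders (Wiberg, IAO basis), the IAO charges and any energy named at that level.

What does the four-membered ring look like at the saddle point? The calculation gives 1.37 Å for C8-H4 and 1.31 Å for C4-H4 and 1.92 Å for O1-C8 at the transition state. For comparison, the calculation gives a C4-H4 distance of 1.10 Å in the reactant and an O1-C8 distance of 1.35 Å. The new bond has a C8-H4 distance of 1.10 Å in the product. Between the two bonds to hydrogen, C4-H4 at the transition state, 1.31 Å, is shorter than C8-H4, 1.37 Å.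

How far has each bond changed in that one picture? On the bond orders: C8-H4 stands at 39% of its change in bond order at the transition state, C4-H4 stands at 52% of its change in bond order, and O1-C8 stands at 69% of its change in bond order. On the two breaking bonds: O1-C8 is further along than C4-H4 at the transition state. The growing carbonyl bond shows a bond order of 1.20 for C4-O1 at the transition state. Over all of them, on average the three forming and breaking bonds stand at 53% of their change in bond order.

Where does the charge sit? For the oxygen the calculation gives O1 with a charge of -0.35 e in the reactant and O1 with a charge of -0.57 e at the transition state. For the migrating hydrogen it gives H4 with a charge of 0.12 e in the reactant and H4 with a charge of 0.10 e at the transition state.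

How high is the saddle point? The calculation gives an 82.8 kcal/mol barrier above the reactant. Between the two sides it gives a 14.1 kcal/mol reaction energy. For the way back there is a reverse barrier above the product that comes to 68.7 kcal/mol.

What became of each item? On the forming bond: the blind forecast of 1.40 Å for C8-H4 at the transition state is 0.03 Å longer than the calculated value and counts as a hit. On the breaking ring bond: the forecast of 1.90 Å for O1-C8 is 0.02 Å shorter than the calculated value and counts as a hit. On the position of the saddle point: the blind forecast that the transition state would be central holds: this is a central transition state. On the height: the blind forecast of 60.0 kcal/mol for the barrier lies 22.8 kcal/mol under the calculated value.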